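`c1cc[c:8]([c:2](-[c:6]2[cH:9]nc(Cl)[n:1]2-[c:3]2ccc(OC(F)(F)F)cc2)[c:10]1[F:5])[F:7]`

The molecule is built around a five-membered imidazole ring. N1 of that ring carries a trifluoromethoxyphenyl ring through N1-C3, C6 carries a difluorophenyl ring through C2-C6, and a chlorine sits on the carbon between the ring nitrogens. The structure is `c1cc[c:8]([c:2](-[c:6]2[cH:9]nc(Cl)[n:1]2-[c:3]2ccc(OC(F)(F)F)cc2)[c:10]1[F:5])[F:7]`. The moving part is the difluorophenyl ring, which turns about C2-C6. What happens here is a biaryl-type turn through the plane. Next to the axis, N1 bears an aryl ring, C9 bears a hydrogen, C10 bears a fluorine and C8 bears a fluorine. A neural network potential named OrbMol v2 supplied both geometries and energies.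

The forecaster saw that both ortho positions of the moving ring carried fluorine, so neither side could pass the plane freely. It judged the contact of C10 and F5 with C9 and H9 to be mild, because the five-membered ring splays its substituents outward and a fluorine beside a ring hydrogen may even gain some electrostatic comfort. The cost, it reasoned, lay on the other side, where F7 was pressed against C3, the ipso carbon of the ring on N1. It expected that ring to turn almost perpendicular to the imidazole and present its face, with in-plane bending at C6 and N1 easing the contact, so that the penalty stayed well under that of a six-membered biaryl with the same groups. Fluorine being small, it forecast a moderate barrier, above a plain difluorobiaryl and well below a locked atropisomer, with the remote trifluoromethoxy group and the chlorine counting for little. For the start it pictured the ring well twisted, balancing lost conjugation against fluorine repulsion and the face-to-face contact between the neighbouring aryl rings.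

What does the turn cost? Counting starts at the starting minimum, in gas-phase electronic energy. On that scale the turn climbs a 9.3 kcal/mol barrier. One starting conformer stands behind the barrier. The guess of 10.5 kcal/mol for the barrier turned out 1.2 kcal/mol too high. End minus start is 0.1 kcal/mol, too little to call one the lower. The potential aims to copy ωB97M-V/def2-TZVPD.

How does the ring pass the plane? In the form it leaves the twist about C2-C6 is about 60°, at the transition state 0°, in the form it reaches about 60°. The guess of 60° for the twist at the start met the computed value. At the saddle point C10 faces C9 and C8 faces N1. The torsion C10-C2-C6-N1 is 180° at the saddle. Where C10 passes C9, the nearest approach is F5···H9 at 2.08 Å. Where C8 passes N1, the nearest approach is F7···C3 at 2.55 Å. The angle C8-C2-C6 passes from 122° in the form it leaves to 128° in the transition structure and to 122° in the form it reaches. In the form it leaves C2-C6 is 1.47 Å, at the saddle point 1.48 Å, in the form it reaches 1.47 Å. N1-C3 turns as well on the way. One ring is symmetric about the axis in the drawing, so a turn in the opposite sense brings equivalent atoms together; it was not computed.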